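What is the barrier of the step below, and how many numbers can that one phrase stand for?

In the reactant `c1ccc([C:2](=[O:7])[N-:1][N+:8]#[C:4]c2ncco2)cc1`, C2 carries the phenyl ring, a doubly bonded O7 and N1. N1 bears the formal negative charge, and its neighbour N8 bears the formal positive charge. N8 is triply bonded to C4, and C4 carries a five-membered ring that holds one oxygen and one nitrogen. The product is `c1ccc(-[c:2]2[o:7][c:4](-c3ncco3)[n:8][n:1]2)cc1`. The drawing has one new bond, C4-O7, and it joins the oxygen of the acyl end to the carbon at the far end of the chain. The product as drawn has a new five-membered ring with two nitrogens and one oxygen, and the phenyl ring and the first five-membered ring stand on it as substituents.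

The step drawn here, read from left to right, is a ring closure of an N-acyl nitrile imine to a 1,3,4-oxadiazole.

How high does the saddle point stand above the open-chain reactant? How does that figure move with the kind of energy, with the level of theory and with the solvent?

A zero comes first. Barriers are counted from the minimum at the reactant end of the path; unless something else is named they are given in electronic energy, in the gas phase, at ωB97M-V/def2-TZVP//B3LYP-D3(BJ)/def2-SVP. For this closure the calculation arrives at a barrier in electronic energy above the minimum at the reactant end of the path at ωB97M-V/def2-TZVP//B3LYP-D3(BJ)/def2-SVP in the gas phase that comes to 5.1 kcal/mol.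

The kinds of energy come next. Zero-point energy is the vibrational energy that a molecule keeps even in its lowest state. With this term included, the step has a barrier in electronic energy with zero-point energy above the minimum at the reactant end of the path at ωB97M-V/def2-TZVP//B3LYP-D3(BJ)/def2-SVP in the gas phase that comes to 4.6 kcal/mol. Enthalpy brings a barrier in enthalpy above the minimum at the reactant end of the path at ωB97M-V/def2-TZVP//B3LYP-D3(BJ)/def2-SVP in the gas phase that comes to 4.0 kcal/mol. Free energy brings a barrier in free energy (harmonic, 1 atm) above the minimum at the reactant end of the path at ωB97M-V/def2-TZVP//B3LYP-D3(BJ)/def2-SVP in the gas phase that comes to 5.8 kcal/mol. A different treatment of the low modes yields a barrier in free energy (low modes after Grimme, 1 atm) above the minimum at the reactant end of the path at ωB97M-V/def2-TZVP//B3LYP-D3(BJ)/def2-SVP in the gas phase that comes to 5.4 kcal/mol. Changing the standard state brings a barrier in free energy (harmonic, 1 M) above the minimum at the reactant end of the path at ωB97M-V/def2-TZVP//B3LYP-D3(BJ)/def2-SVP in the gas phase that comes to 5.8 kcal/mol. The same change, with the low modes treated after Grimme, brings a barrier in free energy (low modes after Grimme, 1 M) above the minimum at the reactant end of the path at ωB97M-V/def2-TZVP//B3LYP-D3(BJ)/def2-SVP in the gas phase that comes to 5.4 kcal/mol.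

The geometries now stay as they are while the treatment on top of them changes. Here the barrier in electronic energy above the minimum at the reactant end of the path in the gas phase, always with the saddle point and the minima on both sides as optimised at B3LYP-D3(BJ)/def2-SVP, comes to 7.4 kcal/mol at B3LYP-D3(BJ)/def2-SVP, 6.0 kcal/mol at B3LYP/6-31G(d), 7.0 kcal/mol at ωB97X-D/def2-TZVP and 5.1 kcal/mol at ωB97M-V/def2-TZVP. Set against the geometry's own level, in electronic energy in the gas phase, the change from B3LYP-D3(BJ)/def2-SVP to B3LYP/6-31G(d)//B3LYP-D3(BJ)/def2-SVP lowers the barrier, counted from the minimum at the reactant end of the path, by 1.4 kcal/mol. For the remaining comparison, in electronic energy in the gas phase, the change from B3LYP-D3(BJ)/def2-SVP to ωB97X-D/def2-TZVP//B3LYP-D3(BJ)/def2-SVP moves the barrier, counted from the minimum at the reactant end of the path, by 0.4 kcal/mol, which counts as about the same.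

Solvent enters last, through four continuum settings. For the first, going from the gas phase to a conductor-like polarizable continuum model of acetonitrile at B3LYP-D3(BJ)/def2-SVP, in electronic energy, moves the barrier, counted from the minimum at the reactant end of the path, by 0.0 kcal/mol, which counts as about the same. For the second, going from the gas phase to the SMD (solvation model based on density) continuum model of acetonitrile at B3LYP-D3(BJ)/def2-SVP, in electronic energy, moves the barrier, counted from the minimum at the reactant end of the path, by 0.1 kcal/mol, which counts as about the same. For the third, going from the gas phase to a conductor-like polarizable continuum model of toluene at B3LYP-D3(BJ)/def2-SVP, in electronic energy, moves the barrier, counted from the minimum at the reactant end of the path, by 0.1 kcal/mol, which counts as about the same. For the fourth, going from the gas phase to the SMD (solvation model based on density) continuum model of toluene at B3LYP-D3(BJ)/def2-SVP, in electronic energy, moves the barrier, counted from the minimum at the reactant end of the path, by 0.7 kcal/mol, which counts as about the same.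

Where does the step lead? The closure has a reaction energy of -31.8 kcal/mol in electronic energy between the minima at the two ends of the path at B3LYP-D3(BJ)/def2-SVP in the gas phase. The path ends with a reaction energy of -42.4 kcal/mol in electronic energy between the minima at the two ends of the path at ωB97M-V/def2-TZVP//B3LYP-D3(BJ)/def2-SVP in the gas phase.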